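The forecaster could see the drawn structures, the bonds that change and what was asked of it, and it could see no calculated energy or distance. The step as drawn: `c1ccccc1C(=O)N1[C@@H](SC[C@H]1C[N:8]([CH2:2])C(=O)C(C)(C)C)c1ccccc1.C(#N)[CH:7]=[CH2:9]>>CC(C)(C)C([N:8]([CH2:2][CH2:9][CH:7]C#N)C[C@H]1N(C(=O)c2ccccc2)[C@H](c2ccccc2)SC1)=O`. In the substrate, C2 carries the unpaired electron and is bonded to the amide nitrogen N8. C9 is the unsubstituted end of the acrylonitrile, and C7 bears the cyano group. C2-C9 forms, C9-C7 becomes a single bond, and the product has its unpaired electron on C7.

What happens here is an attack of a carbon radical on an alkene with an acceptor group.

The forecaster reasoned that a pi bond would be traded for a stronger sigma bond. It expected a clearly exothermic step, with the new radical stabilised by the cyano group. That should point to an early transition state with a long forming C2-C9 bond. A modest intrinsic barrier was expected as well. The forecaster judged that the amide stabilisation of the radical would be lost in the product. It thought the tertiary-butyl group and the thiazolidine side chain would get in the way somewhat, but it expected the primary radical carbon to stay fairly open to attack. The forecaster argued that contacts between the cyano group and the aromatic rings would hold the partners together before reaction. It reasoned that part of this binding would be lost at the transition state, which would raise the barrier.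

The zero is the complex of the two partners, with gas-phase electronic energy.

Behind both energies and geometries stands a neural network potential named OrbMol v2.

The double bond of the acrylonitrile shows C9-C7 at 1.33 Å at the reactant end, and the substrate has N8-C2 of length 1.38 Å in the path's first minimum. The new bond between the reacting carbons comes in with C2-C9 measuring 2.27 Å in the transition structure, and the forecast of 2.31 Å for C2-C9 is 0.04 Å longer than the calculated value. The same structure has C9-C7 at 1.36 Å at the saddle alongside an N8-C2 distance of 1.37 Å at the saddle point. The product has C2-C9 measuring 1.54 Å at the path's product end, next to a C9-C7 distance of 1.49 Å in the path's last minimum and an N8-C2 distance of 1.46 Å at the product end of the path.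

Now the energies. The step as a whole comes to a reaction energy of -20.1 kcal/mol from the first minimum to the last. For the climb itself, this step carries a barrier of 7.2 kcal/mol, and the blind guess of 7.5 kcal/mol for the barrier lies 0.3 kcal/mol over the calculated value. The barrier counts from one arrangement and conformer of the partners, and a lower one is not ruled out. The potential mimics ωB97M-V/def2-TZVPD.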